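Notes on this step, beginning with the groups in `[CH3:3][OH:5].FC[CH:4]=[O:9]>>[CH2:3]=[O:5].FC[CH2:4][OH:9]`. C3 carries H3, two further hydrogens and the hydroxyl group O5-H5. C4 is an aldehyde carbon: it holds O9 by a double bond, and a fluoromethyl group sits next to it.

The step drawn here, read from left to right, is an uncatalysed transfer of two hydrogens from an alcohol to a carbonyl group.

Reading the drawing across: H3-C3 breaks and H3-C4 forms, while O5-H5 breaks and H5-O9 forms. C3-O5 rises to a double bond, and C4-O9 drops to a single bond.

The forecaster reasoned that a hydride and a proton moving in one step through a neutral ring would be intrinsically demanding with no Lewis acid to organise the oxygens. It thought the fluoromethyl group would pull electron density from C4 and make it a better hydride acceptor. It expected that pull to shade the barrier down slightly. It reasoned that methanol would be a poor hydride donor since the emerging carbonyl on C3 would have no alkyl group to stabilise it.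

For the overall balance the forecaster reasoned that turning methanol into formaldehyde would cost more than the fluoroaldehyde would regain on becoming its alcohol. It expected the alkyl group to stabilise the aldehyde's carbonyl relative to formaldehyde. It expected the fluorine to narrow that gap by making the carbonyl more reducible. The exchange should therefore be mildly uphill.

Time for energies: what follows is electronic energy at ωB97M-V/def2-TZVP on geometries from B3LYP-D3(BJ)/def2-SVP in the gas phase wherever nothing else is named, with each barrier counted from the separated molecules. The calculation gives a barrier of 29.0 kcal/mol in electronic energy above the separated molecules at ωB97M-V/def2-TZVP//B3LYP-D3(BJ)/def2-SVP in the gas phase. On the climb itself, the blind forecast of 38.0 kcal/mol for the barrier in electronic energy above the separated molecules at ωB97M-V/def2-TZVP//B3LYP-D3(BJ)/def2-SVP in the gas phase lies 9.0 kcal/mol over the calculated value.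

Next question, how much the number depends on the level: the barrier in electronic energy above the separated molecules in the gas phase, always with the saddle point and the minima on both sides as optimised at B3LYP-D3(BJ)/def2-SVP, comes to 19.6 kcal/mol at B3LYP-D3(BJ)/def2-SVP, 23.7 kcal/mol at ωB97X-D/def2-SVP, 28.1 kcal/mol at ωB97X-D/def2-TZVP and 29.0 kcal/mol at ωB97M-V/def2-TZVP. Taken as a shift against the level that made the geometries, in electronic energy in the gas phase, the change from B3LYP-D3(BJ)/def2-SVP to ωB97X-D/def2-SVP//B3LYP-D3(BJ)/def2-SVP raises the barrier, counted from the separated molecules, by 4.1 kcal/mol. Keeping that same reference, in electronic energy in the gas phase, the change from B3LYP-D3(BJ)/def2-SVP to ωB97X-D/def2-TZVP//B3LYP-D3(BJ)/def2-SVP raises the barrier, counted from the separated molecules, by 8.5 kcal/mol.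

Now where the step leads. The step ends on a reaction energy in electronic energy between the separate, relaxed molecules of the two sides at ωB97M-V/def2-TZVP//B3LYP-D3(BJ)/def2-SVP in the gas phase that comes to 0.6 kcal/mol. The blind forecast of 3.0 kcal/mol for the reaction energy in electronic energy between the separate, relaxed molecules of the two sides at ωB97M-V/def2-TZVP//B3LYP-D3(BJ)/def2-SVP in the gas phase lies 2.4 kcal/mol over the calculated value. The path has a reaction energy in electronic energy between the minima at the two ends of the path at ωB97M-V/def2-TZVP//B3LYP-D3(BJ)/def2-SVP in the gas phase that comes to 3.7 kcal/mol. The path also has a reaction energy in electronic energy between the minima at the two ends of the path at B3LYP-D3(BJ)/def2-SVP in the gas phase that comes to 4.6 kcal/mol.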